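In `CC(=O)N(C)[C:3](=[CH2:8])[CH-:7][N+:2]#[C:4]C>>CC(=O)N(C)[C:3]1=[CH:7][N:2]=[C:4](C)[CH2:8]1` the bond to make is C4-C8, and no bond breaks outright. The starting molecule is an open chain with two formal charges on neighbouring atoms: minus on C7, which carries one hydrogen, and plus on N2. N2 is triple-bonded to C4, and C4 carries a methyl group. On its other side C7 is joined to C3, the inner carbon of a vinyl unit whose terminal methylene carbon is C8. C3 also carries an amide nitrogen, and that nitrogen bears a methyl group and an acetyl group. Making the new bond means reworking the chain between its two ends. In the same step, C3-C8 drops to a single bond, C7-C3 rises to a double bond, and C4-N2 goes from a triple to a double bond. The product is a neutral five-membered ring with one nitrogen in it, and both formal charges are gone. C4 now bears the ring methylene carbon as well as its methyl group.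

Of this reaction's class 53 reactions are computed by us and summarised on a card (the numbers of one class's reactions, counted together); each is, as drawn, a 1,5-electrocyclisation of a C-vinyl nitrile ylide; these reactions all start from a nitrile ylide with a prop-1-en-2-yl group on the carbanion carbon and a carbon group on the nitrile carbon, a C-vinyl nitrile ylide with methyl on the nitrile carbon and a group on the inner carbon of the vinyl group or a C-vinyl nitrile ylide with a para-substituted phenyl ring on the nitrile carbon. Electronic energies throughout, at ωB97M-V/def2-TZVP//B3LYP-D3(BJ)/def2-SVP in the gas phase; barriers are measured from the minimum at the reactant end of the path. With 9.9 kcal/mol as their median, eight of ten of the card's barriers fall between 9.1 kcal/mol and 10.8 kcal/mol. Estimating each member by the median of all the others gives a mean absolute error of 0.6 kcal/mol, and 100% of the members come out within two kcal/mol. The other members' median gives this reaction 9.9 kcal/mol. This reaction's own calculation finds a barrier of 8.5 kcal/mol. Among the card's barriers this one lies under the lower end of the span that holds eight of ten. Estimate and calculation lie 1.4 kcal/mol apart, the estimate too high; on the mean the card errs by 0.6 kcal/mol, so this miss is the larger. At the saddle point, in eight of ten of the card's reactions C4-C8 measures between 2.43 Å and 2.46 Å; the card's estimate is 2.45 Å, the calculated length 2.47 Å.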